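The acetoxy member: `CC(=O)O[C:1]1=[CH:6][C@H:7](C)[S:3](=O)(=O)[CH2:9]1>>CC(=O)O[C:1](/[CH:6]=[CH:7]/C)=[CH2:9].O=[S:3]=O`. The trimethylsiloxy member: `C[Si](C)(C)O[C:1]1=[CH:6][C@@H:7](C)[S:3](=O)(=O)[CH2:9]1>>C[Si](C)(C)O[C:1](/[CH:6]=[CH:7]/C)=[CH2:9].O=[S:3]=O`. Taken from left to right as drawn, each of the two reactions is a cheletropic loss of sulfur dioxide from a 3-sulfolene to a diene.

The group on C1 is what is changed from one member to the other: an acetoxy group in the acetoxy member, a trimethylsiloxy group in the trimethylsiloxy member. On the left-hand side of each reaction stands one molecule, a five-membered ring with one sulfur atom that carries two oxygen atoms. In that ring S3 is bonded to C7 and to C9, and C6-C1 is the double bond. On the right-hand side stand two molecules: sulfur dioxide, which holds S3, and an open chain with two carbon-carbon double bonds. In both members C7-S3 and C9-S3 break, and S3 is bonded to no carbon on the right-hand side. C7-C6 rises to a double bond, C1-C9 rises to a double bond, and C6-C1 drops to a single bond. On both sides the changed group is bonded through an oxygen atom to C1, which is itself an atom whose bonds change. On the left-hand side C1 is next to C9, the ring carbon bonded to S3; on the right-hand side C1 is an inner carbon of the chain, between C6 and the methylene end C9.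

Two reaction energies within 1.0 kcal/mol of each other are too close to call; otherwise the more negative one is named as the lower; one definition serves both members: right-hand side less left-hand side, taken between the separate, relaxed molecules of the two sides; structures are not part of the comparison: reactants and products are those optimised at B3LYP-D3(BJ)/def2-SVP for both levels; neither the kind of energy nor the medium changes: each number is an electronic reaction energy in the gas phase. Taken at B3LYP/def2-SVP, the reaction energy is -1.2 kcal/mol in the acetoxy member's case and 0.1 kcal/mol in the trimethylsiloxy member's; the difference comes to 1.3 kcal/mol, and the lower value belongs to the acetoxy member. The acetoxy member has a reaction energy of 6.9 kcal/mol at B3LYP-D3(BJ)/def2-SVP, the trimethylsiloxy member one of 8.6 kcal/mol; the two differ by 1.7 kcal/mol, with the acetoxy member the lower. The difference, the trimethylsiloxy member's reaction energy less the acetoxy member's, is itself a reaction energy: that of a formal exchange, the trimethylsiloxy member's reaction run forwards and the acetoxy member's run backwards. From B3LYP/def2-SVP to B3LYP-D3(BJ)/def2-SVP, +8.1 kcal/mol is the shift of the acetoxy member's reaction energy and +8.5 kcal/mol that of the trimethylsiloxy member's; the difference between the two changes by 0.4 kcal/mol, from +1.3 kcal/mol to +1.7 kcal/mol. Within the class (438 counted pairs from 294 reactions), the median sizes are 7.8 kcal/mol for the shift of a reaction energy and 0.4 kcal/mol for the change of a difference; in eight pairs out of ten the change stays at 1.1 kcal/mol or less; of 334 pairs with a lower member at B3LYP/def2-SVP, that member is still the lower at B3LYP-D3(BJ)/def2-SVP in 312, the other one in none, and the call is too close in 22; the pairs counted for the class include this pair. For a pair of the class that was not counted, carry the difference at B3LYP/def2-SVP over unchanged; eight times out of ten the difference at B3LYP-D3(BJ)/def2-SVP lies within 1.1 kcal/mol of that; of the 334 ranked pairs the ranking survives in 312; one reaction energy alone shifts by 7.8 kcal/mol in the median, at least double the 0.4 kcal/mol of a difference; the counts compare one setting with the other and give no verdict on either level. Held against that rule, this pair's difference changes by 0.4 kcal/mol, within the rule's 1.1 kcal/mol; and the acetoxy member keeps the lower reaction energy from B3LYP/def2-SVP to B3LYP-D3(BJ)/def2-SVP.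

How often such an estimate holds was counted on some computed cases of the class; for further cases it may hold less often.

With the geometries unchanged, a better level, ωB97M-V/def2-TZVP, gives reaction energies of +17.0 kcal/mol for the acetoxy member and +16.6 kcal/mol for the trimethylsiloxy member. By those values the two reaction energies are too close to rank.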